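`N#C[c:9]1[cH:8][cH:7]o[cH:2]1.c1csc([CH:6]=[O:3])c1`

Forecast versus calculation for the furan plus thiophene aldehyde cycloaddition, written up so I can find it again.

The forecaster thought at once of a hetero Diels-Alder reaction. It pictured the furan ring as the diene and the aldehyde's carbon-oxygen double bond as the dienophile. The forecaster judged both partners to be poor for the purpose. It reasoned that the furan would have to give up the stabilisation of its ring on the way to the adduct. It reasoned further that an aldehyde should be a weak dienophile when nothing activates it. The cyano group on C9 was thought to pull electrons out of the diene, and the forecaster assumed that this would work against the normal polarity. The thiophene on C6 was expected to give the carbonyl group only mild help. From all this the forecaster concluded that the barrier should sit near the top of what cycloadditions show.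

On the geometry, the forecaster argued that the two new bonds should be clearly unequal. It reasoned that the carbonyl carbon would be the electrophilic end and, mistakenly, that C2, next to C9, should be the furan terminus best able to carry developing charge (an electrophile bonding at C2 in fact leaves the positive charge on C7, the ring oxygen and the cyano-bearing C9). The carbon-carbon contact was therefore expected to be the tighter one at the saddle point, and the carbon-oxygen contact was expected to be the longer one. As for the position of the saddle point, the forecaster reasoned that the cost of breaking up the furan ring should keep it from being early. It thought that a long carbon-oxygen distance would keep it from being late, so it guessed central.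

Now the structures themselves, for bookkeeping. The whole step is `N#C[c:9]1[cH:8][cH:7]o[cH:2]1.c1csc([CH:6]=[O:3])c1>>N#C[C:9]1=[CH:8][C@H:7]2O[C@@H:2]1[C@H:6](c1cccs1)[O:3]2`. To fix the names, partner A is `N#C[c:9]1[cH:8][cH:7]o[cH:2]1`, which bears C2, C7, C8 and C9, and partner B is `[O:3]=[CH:6]c1cccs1`, which bears O3 and C6. C2-C6 forms and C7-O3 forms. C9-C8 rises to a double bond. C6-O3 drops to a single bond. The furan oxygen ends up as a bridge between C2 and C7 in the product `N#CC1=C[C@H]2O[C@@H]1[C@H](c1cccs1)O2`. At the transition state the reacting atoms make a ring of six atoms, and this is the exo path. On the course of the path, the path runs in one stage.

Geometry comes next, starting with the carbon-carbon contact. The optimised saddle point has C2-C6 at 1.90 Å at the transition state. The forecast of 2.05 Å for C2-C6 is 0.15 Å longer than the calculated value and counts as a hit. The other new contact in the same structure is C7-O3 at 1.92 Å. For this carbon-oxygen distance, the forecast of 2.45 Å for C7-O3 is 0.53 Å longer than the calculated value.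

Then the energy. A note on conventions: what follows is electronic energy at ωB97M-V/def2-TZVP on geometries from B3LYP-D3(BJ)/def2-SVP in the gas phase wherever nothing else is named, with each barrier counted from the separated molecules. To see how the functionals spread, with the saddle point and the minima on both sides kept as optimised at B3LYP-D3(BJ)/def2-SVP, the barrier in electronic energy above the separated molecules in the gas phase comes to 28.6 kcal/mol at B3LYP-D3(BJ)/def2-SVP, 27.5 kcal/mol at M06-2X/6-31G(d), 30.7 kcal/mol at M06-2X/def2-TZVP, 24.3 kcal/mol at PBE0-D3(BJ)/def2-SVP and 29.5 kcal/mol at ωB97M-V/def2-TZVP. The number I want to keep is a barrier of 29.5 kcal/mol in electronic energy above the separated molecules at ωB97M-V/def2-TZVP//B3LYP-D3(BJ)/def2-SVP in the gas phase. Set against it, the blind forecast of 27.0 kcal/mol for the barrier in electronic energy above the separated molecules at ωB97M-V/def2-TZVP//B3LYP-D3(BJ)/def2-SVP in the gas phase lies 2.5 kcal/mol under the calculated value.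

It is worth knowing where that climb is spent. In the distortion and interaction split, the 31.4 kcal/mol of electronic energy to distort partner A, the 19.7 kcal/mol of electronic energy to distort partner B and the electronic interaction energy of -22.5 kcal/mol between them add up to the barrier of 28.6 kcal/mol in electronic energy above the separated molecules at B3LYP-D3(BJ)/def2-SVP in the gas phase.

What remains is how far the bonds have come at the saddle point. For definitions, the bond orders are of Wiberg's kind, in the IAO basis and the charges are IAO charges, at B3LYP-D3(BJ)/def2-SVP. Bond by bond, C2-C6 stands at 62% of its change in bond order at the transition state, and C7-O3 stands at 47% of its change in bond order. Over the pair, on average the two forming bonds stand at 54% of their change in bond order. Regarding the position of the saddle point along the path, the blind forecast that the transition state would be central holds: the transition state is central.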